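Which bonds does the step `C[C:6]#[CH:9].CC(C)[S:3][OH:5]>>CC(C)[S@:3](/[CH:9]=[CH:6]/C)=[O:5]` make and which does it break? At the triple bond C6-C9, C6 carries a methyl group and C9 one hydrogen; in the other molecule, S3 carries an isopropyl group and is bonded to O5, which carries H5.

The step drawn here, read from left to right, is a syn addition of a sulfenic acid to an alkyne over five centres, giving the vinyl sulfoxide.

Two molecules stand on the left, the terminal alkyne and the sulfenic acid, and one stands on the right, the vinyl sulfoxide. C9-S3 and C6-H5 are the new bonds on the product side, and O5-H5 is lost, with H5 passing from O5 to C6. C6-C9, triple on the left, is drawn double on the right. The sulfur-oxygen link, single on the left, is also drawn double on the right. S3 is a stereocentre as drawn, bearing the isopropyl group, O5 and C9. Across the new double bond, S3 stands trans to the methyl group and cis to H5.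

The comparison is of electronic energies in the gas phase; one set of geometries, optimised at B3LYP-D3(BJ)/def2-SVP, serves both levels; a reaction energy is the difference between the separate, relaxed molecules of the two sides. At B3LYP/def2-SVP this step's reaction energy is -20.2 kcal/mol; at B3LYP-D3(BJ)/def2-SVP it is -26.1 kcal/mol: the reaction energy shifts by -5.9 kcal/mol. In this class, with 339 steps counted, the median shift is -6.9 kcal/mol, with eight of ten between -9.5 kcal/mol and -5.3 kcal/mol; this step is among those counted and lies inside that span. With a further step of this class in hand, its reaction energy at B3LYP/def2-SVP less 6.9 kcal/mol stands for the one at B3LYP-D3(BJ)/def2-SVP, allowing 2.6 kcal/mol, as far as that span reaches from the median; the margin is on the shift between the two levels alone, not on how accurate either level is. For this step the rule yields -20.2 kcal/mol less 6.9 kcal/mol, that is -27.1 kcal/mol, against -26.1 kcal/mol at B3LYP-D3(BJ)/def2-SVP, a gap of 1.0 kcal/mol, inside the margin; without the median shift the two values lie 5.9 kcal/mol apart.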